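Start with what the drawing gives you. You have two partners in front of you, `FC(F)(F)[C:5]#[N+:3][S-:8]` and `CO[C@H](C)[CH:2]=[O:9]`. In the nitrile sulfide, C5 carries the trifluoromethyl group and is triply bonded to N3, and N3 in turn is bonded to S8. N3 carries a formal plus and S8 a formal minus, and the molecule as a whole is neutral. In the carbonyl partner, C2 is the carbonyl carbon and O9 the carbonyl oxygen. C2 carries one hydrogen, and its other neighbour is a stereocentre that holds a methoxy group, a methyl group and a hydrogen. The two partners give `CO[C@H](C)[C@@H:2]1[C:5](C(F)(F)F)=[N:3][S:8][O:9]1`. Read that structure atom by atom and you walk round a ring: C2, C5, N3, S8, O9, and back to C2. The ring has five members.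

The step drawn here, read from left to right, is a 1,3-dipolar cycloaddition of a nitrile sulfide to a carbonyl group. This way round is computed here as a rival to the other one; whether partners of these two kinds take it in an experiment is not said here.

Now count what has to change; you can do that from the drawing alone. Two bonds form, C5-C2 and S8-O9. C2-O9 drops to a single bond. C5-N3, drawn triple in the partner, is drawn double in the ring. The trifluoromethyl group stays on C5, and the side chain with its methoxy group stays on C2.

You will want two conventions in hand as you follow this along the path. Unless something else is named, an energy here is an electronic energy at B3LYP-D3(BJ)/def2-SVP in the gas phase, and a barrier is counted from the complex of the two partners. Bond orders are Wiberg bond orders in the IAO basis.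

Now follow the path from the reactant end, and keep your eyes on the atom pairs that must join: C5 with C2, S8 with O9. Where do C5-C2 and S8-O9 stand on the way up? At 24% of the stretch of the path in which the bonds change the electronic energy at B3LYP-D3(BJ)/def2-SVP in the gas phase is 9.9 kcal/mol above the complex of the two partners, with C5-C2 at 2.33 Å (bond order 0.13), S8-O9 at 2.70 Å (0.08).

Where does the transition state lie? The transition state comes at 49% of the stretch of the path in which the bonds change. And how far have the bond changes come at that saddle point? Judged by how far the bond changes have come at the transition state, 37% on average (under 40% early, over 60% late), the transition state is early; the per cent of the stretch says where it lies on the way, which is another measure. How high is it? The calculation gives a barrier in electronic energy above the complex of the two partners at B3LYP-D3(BJ)/def2-SVP in the gas phase that comes to 14.7 kcal/mol. Beside it stands a barrier in electronic energy above the complex of the two partners at ωB97M-V/def2-TZVP//B3LYP-D3(BJ)/def2-SVP in the gas phase that comes to 15.7 kcal/mol. The path has a single stage.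

Beyond the saddle point, look at C5-C2 and S8-O9 again: at 97% of the stretch of the path in which the bonds change the electronic energy at B3LYP-D3(BJ)/def2-SVP in the gas phase is 9.9 kcal/mol below the complex of the two partners, with C5-C2 at 1.57 Å (bond order 0.94), S8-O9 at 1.93 Å (0.76). At 97% of that stretch the path is not yet at its end: the energy there lies 7.7 kcal/mol above the minimum at the product end of the path. For the whole step you have a reaction energy in electronic energy between the minima at the two ends of the path at B3LYP-D3(BJ)/def2-SVP in the gas phase that comes to -17.6 kcal/mol. On the same geometries the more reliable ωB97M-V/def2-TZVP gives this step a reaction energy of -31.9 kcal/mol.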